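Nothing here is taken on trust, so start with what is drawn. At the reactant end of the path lies `[O:3]=[N+:2]([O-:1])[C:6]1(C2CCC2)CCCC[CH2:5]1`, a six-membered carbon ring with a cyclobutyl group and a nitro group on one and the same ring carbon. That carbon is C6. Its ring neighbour C5 carries the hydrogen H5, and the nitrogen N2 of the nitro group holds the two oxygens O1 and O3. The step as drawn is `C1CC([C:6]2([N+:2](=[O:3])[O-:1])CCCC[CH2:5]2)C1>>[O:3]=[N:2][OH:1].C1CC([C:6]2=[CH:5]CCCC2)C1`. The step drawn here, read from left to right, is a five-centre loss of nitrous acid from a nitroalkane.

Read the two sides against each other. Three bonds are marked: C6-N2 breaks, H5-C5 breaks, and H5-O1 forms. C5-C6 rises to a double bond, which gives `[CH:5]1=[C:6](C2CCC2)CCCC1`. The hydrogen H5 leaves with N2, O1 and O3 as `O=NO`. What the drawing cannot tell is what any of this costs, or how the changes are spaced along the path. Those answers come from a calculation, whose terms come next. Energies are given in electronic energy at B3LYP-D3(BJ)/def2-SVP in the gas phase and a barrier is counted from the minimum at the reactant end of the path, unless something else is named. By bond order is meant the Wiberg bond order in the IAO basis.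

Take H5 and O1: how far apart do they stand at the opening of the stretch, and what does C6-N2 measure there? The point at 3% of the stretch of the path in which the bonds change has an electronic energy at B3LYP-D3(BJ)/def2-SVP in the gas phase of 7.2 kcal/mol above the minimum at the reactant end of the path, with 2.10 Å for H5-O1 (bond order 0.02), 1.10 Å for H5-C5 (0.92), 1.75 Å for C6-N2 (0.69).

Where along this stretch does the saddle point lie? The transition state lies at 81% of the stretch of the path in which the bonds change. How high is it? The climb comes out as a 39.7 kcal/mol barrier in electronic energy above the minimum at the reactant end of the path at B3LYP-D3(BJ)/def2-SVP in the gas phase. Beside it stands a 42.8 kcal/mol barrier in electronic energy above the minimum at the reactant end of the path at ωB97M-V/def2-TZVP//B3LYP-D3(BJ)/def2-SVP in the gas phase.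

How far have C6-N2, H5-C5 and H5-O1 come at that saddle point, by their orders? Early or late is judged here by the bond orders: on average the three forming and breaking bonds have come 62% of their way at the transition state (early under 40%, late over 60%), which makes it late; the place on the way, in per cent of the stretch, is a second measure. The path runs in one stage.

Do H5-C5 and H5-O1 change one after the other, or in the same stretch of the path? Along the path H5-C5 and H5-O1 change together. By which point has each of the two reached the middle of its change? H5-C5 has made half of its change by 80% of the stretch of the path in which the bonds change, and H5-O1 has made half of its change by 81% of that stretch.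

Look once more at H5: how strongly do O1 and C5 each hold it near the close of the stretch, and what remains of C6-N2? The point at 99% of the stretch of the path in which the bonds change has an electronic energy at B3LYP-D3(BJ)/def2-SVP in the gas phase of 28.8 kcal/mol above the minimum at the reactant end of the path, with 1.00 Å for H5-O1 (bond order 0.73), 1.80 Å for H5-C5 (0.09), 2.44 Å for C6-N2 (0.04). From the point at 99% of that stretch the energy has 11.9 kcal/mol yet to fall to the minimum at the product end of the path. The calculation gives a 16.9 kcal/mol reaction energy in electronic energy between the minima at the two ends of the path at B3LYP-D3(BJ)/def2-SVP in the gas phase.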